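`c12[cH:1][c:7](-[c:2]3[c:5](ccc[cH:4]3)[O:8]C(F)(F)F)[n:3](c1ccc(c2)C(C(=O)NC(C)(C)C)(C)C)[CH2:9]C(=O)NC(C)(C)C`

How hard is it to swing the phenyl ring past the indole on C7-C2? Begin with the neighbours of that bond, in this indole whose C7 carries the phenyl ring: `c12[cH:1][c:7](-[c:2]3[c:5](ccc[cH:4]3)[O:8]C(F)(F)F)[n:3](c1ccc(c2)C(C(=O)NC(C)(C)C)(C)C)[CH2:9]C(=O)NC(C)(C)C`. Next to the axis, C5 bears an ether oxygen, C4 bears a hydrogen, N3 bears a methylene carbon and C1 bears a hydrogen. The oxygen O8 carries a trifluoromethyl group, and the methylene carbon on N3 carries an amide with a tertiary-butyl group on its nitrogen. A second amide sits far off on the benzo ring. The moving part is the bond C7-C2, which joins the five-membered ring of the indole to the six-membered phenyl ring. The step is a biaryl-type turn through the plane. Each number below belongs to one calculation of that turn. The neural network potential OrbMol v2 supplied both geometries and energies.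

A forecaster saw only the drawing and the motion. The forecaster judged that the large methylene amide on N3 crowded the biaryl bond on that side and that, with the ortho oxygen adding to it, the rings began strongly twisted, with the side chain lying beside the phenyl face. The flat form in question seemed the easier of the planar arrangements, because the nitrogen substituent met only the small H4 on C4 while O8 faced H1 on C1, and the five-membered ring splayed its substituents outward. Clashes still remained, methylene against H4 and O8 against H1, and the forecaster thought the conjugation gained on flattening repaid only a small part of them. The forecaster pictured the trifluoromethoxy group turning roughly perpendicular to its ring to keep the fluorines out of the plane, while the exocyclic bonds bent, the rings puckered and the methylene turned its amide above or below the plane. The distant tertiary-butyl amide on the benzo ring was given no role, and the forecaster settled on a moderate barrier, well below any hindered-atropisomer value.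

Now the calculated path, read in energy first and in shape after. Gas-phase electronic energy is meant, measured from the first minimum, if nothing else is said. The computation yields a climb of 8.7 kcal/mol in electronic energy to the saddle point, alongside a barrier of 10.3 kcal/mol in free energy at 298 K, low modes treated after Grimme. The path began from a single initial conformer. The forecast of 8.0 kcal/mol for the barrier in electronic energy came out 0.7 kcal/mol too low. Start and end carry the same drawing, with every bond kept along the path. The end lies at 0.7 kcal/mol in electronic energy against the start, which counts as level. In free energy at 298 K the end lies at 0.4 kcal/mol against the start.

Now watch the shape, with the forecast beside it. The angle between the two ring planes reads 1° at the top, against about 70° at the outset and about 60° at the finish. On the twist at the start the forecaster gave 60°, which is about 10° too narrow. Next look at the atoms that meet as the rings go through. At the top N3 faces C4 and C1 faces C5, and the dihedral angle N3-C7-C2-C5 measures 180° at the top. At the top, where N3 meets C4, H9···H4 is down to 1.84 Å, and where C1 passes C5, H1···O8 closes to 2.17 Å at the top. Last come the bond and the angle at the moving part. The angle C7-C2-C5 runs from 121° through 122° at the top to 121°, while C7-C2 passes from 1.48 Å through 1.48 Å at the top to 1.47 Å. The potential approximates ωB97M-V in def2-TZVPD. A full turn of C7-C2 carries the phenyl ring through the plane of the indole twice. Only this passage was computed, not the one that brings N3 past C5.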